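Start from the groups at the reacting atoms, as drawn: `C1CO[B:1]([CH2:7][CH:2]=[CH2:8])O1.FC(F)(F)[CH:3]=[O:4]>>FC(F)(F)[C@@H:3]([CH2:8][CH:2]=[CH2:7])[O:4][B:1]1OCCO1`. The step drawn here, read from left to right, is an allylboration of an aldehyde. The boron partner, `C1CO[B:1]([CH2:7][CH:2]=[CH2:8])O1`, is an allyl boronate ester: B1 sits in a five-membered ring with two oxygens and a two-carbon bridge, and its third bond goes to C7, a methylene. C7 carries C2, the inner alkene carbon, and C2 is double-bonded to the terminal methylene C8. The aldehyde, `FC(F)(F)[CH:3]=[O:4]`, is trifluoroacetaldehyde: C3 bears a trifluoromethyl group and one hydrogen and is double-bonded to O4. Two bonds form, C8-C3 and B1-O4, and C7-B1 breaks. C8-C2 drops to a single bond, C2-C7 rises to a double bond, and O4-C3 drops to a single bond. At the saddle point the reacting atoms form a ring of six atoms, in a boat shape. In the product, `[CH2:7]=[CH:2][CH2:8][C@@H:3]([O:4][B:1]1OCCO1)C(F)(F)F`, C3 is a stereocentre bearing O4 and C8 beside its trifluoromethyl group and hydrogen, B1 bears three oxygens, and C7 is the terminal methylene of the new alkene. Geometries from B3LYP-D3(BJ)/def2-SVP; on them electronic energies in the gas phase, barriers from the separated molecules. Between B3LYP/def2-SVP and B3LYP-D3(BJ)/def2-SVP this step's barrier moves by -8.2 kcal/mol: from 10.5 kcal/mol to 2.3 kcal/mol. Of its class 56 steps are computed alike: for them that move has a median of -9.2 kcal/mol, and eight of ten lie between -10.1 kcal/mol and -7.9 kcal/mol: this step lies inside that span. Add the class's median to a barrier at B3LYP/def2-SVP: in eight of ten or more of these steps the sum lay within 1.3 kcal/mol of the barrier at B3LYP-D3(BJ)/def2-SVP; on a next step of the class allow for as much. Taken as it is, this step's barrier at B3LYP/def2-SVP misses the one at B3LYP-D3(BJ)/def2-SVP by 8.2 kcal/mol; adding the median gives 1.3 kcal/mol and leaves 1.0 kcal/mol: within the allowance. This step is one of the 56 steps counted.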